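`O=[C:3]1[CH2:9][C:1](Br)=[C:4](C(F)(F)F)[CH2:2][O:6]1`

The reactant is a six-membered ring that holds an ester group and one carbon-carbon double bond. C3 carries the carbonyl oxygen and is bonded to the ring oxygen O6. O6 is bonded to the methylene carbon C2, which is attached to C4. The other neighbour of C3 is the methylene carbon C9, which is attached to C1. The ring double bond joins C1, which bears the bromine, to C4, which bears the trifluoromethyl group. The step as drawn is `O=[C:3]1[CH2:9][C:1](Br)=[C:4](C(F)(F)F)[CH2:2][O:6]1>>O=[C:3]=[O:6].FC(F)(F)[C:4]([C:1](Br)=[CH2:9])=[CH2:2]`. The step drawn here, read from left to right, is a retro-hetero-Diels-Alder loss of carbon dioxide from a 3,6-dihydro-2-pyranone to a diene. The drawn structures show that C9-C3 and C2-O6 break. C9-C1 rises to a double bond, C4-C2 rises to a double bond, O6-C3 rises to a double bond, and C1-C4 drops to a single bond. How high is the barrier of this step? From which starting point is it taken, and how far does the number move with the level of theory and the surrounding medium? Where does the path end in energy?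

Unless something else is named, an energy here is an electronic energy at ωB97M-V/def2-TZVP on geometries from B3LYP-D3(BJ)/def2-SVP in the gas phase, and a barrier is counted from the reactant at its lowest located minimum. The step has a barrier in electronic energy above the reactant at its lowest located minimum at ωB97M-V/def2-TZVP//B3LYP-D3(BJ)/def2-SVP in the gas phase that comes to 45.3 kcal/mol. A single reactant offers two possible starting points: its lowest minimum, and the minimum reached by following the path down from the saddle point toward the reactant side. The second choice brings a barrier in electronic energy above the minimum at the reactant end of the path at ωB97M-V/def2-TZVP//B3LYP-D3(BJ)/def2-SVP in the gas phase that comes to 45.3 kcal/mol.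

What do other levels of theory give for the same structures? Keeping the structures of the saddle point and of the minima on both sides as B3LYP-D3(BJ)/def2-SVP gave them, the barrier in electronic energy above the reactant at its lowest located minimum in the gas phase is 40.3 kcal/mol at B3LYP-D3(BJ)/def2-SVP, 39.5 kcal/mol at B3LYP-D3(BJ)/6-31G(d), 37.2 kcal/mol at B3LYP-D3(BJ)/def2-TZVP, 46.8 kcal/mol at M06-2X/def2-TZVP and 45.3 kcal/mol at ωB97M-V/def2-TZVP. Each of these values can also be set beside the level that produced the geometries. In electronic energy in the gas phase, the change from B3LYP-D3(BJ)/def2-SVP to B3LYP-D3(BJ)/6-31G(d)//B3LYP-D3(BJ)/def2-SVP moves the barrier, counted from the reactant at its lowest located minimum, by 0.8 kcal/mol, which counts as about the same. Next, in electronic energy in the gas phase, the change from B3LYP-D3(BJ)/def2-SVP to B3LYP-D3(BJ)/def2-TZVP//B3LYP-D3(BJ)/def2-SVP lowers the barrier, counted from the reactant at its lowest located minimum, by 3.1 kcal/mol. Also, in electronic energy in the gas phase, the change from B3LYP-D3(BJ)/def2-SVP to M06-2X/def2-TZVP//B3LYP-D3(BJ)/def2-SVP raises the barrier, counted from the reactant at its lowest located minimum, by 6.5 kcal/mol.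

The medium around the molecule is the last setting to vary: what does a continuum do to the barrier? Going from the gas phase to a conductor-like polarizable continuum model of acetonitrile at B3LYP-D3(BJ)/def2-SVP, in electronic energy, lowers the barrier, counted from the reactant at its lowest located minimum, by 1.3 kcal/mol, while going from the gas phase to the SMD (solvation model based on density) continuum model of acetonitrile at B3LYP-D3(BJ)/def2-SVP, in electronic energy, moves the barrier, counted from the reactant at its lowest located minimum, by 0.5 kcal/mol, which counts as about the same. For the second solvent, going from the gas phase to a conductor-like polarizable continuum model of toluene at B3LYP-D3(BJ)/def2-SVP, in electronic energy, moves the barrier, counted from the reactant at its lowest located minimum, by 0.6 kcal/mol, which counts as about the same, while going from the gas phase to the SMD (solvation model based on density) continuum model of toluene at B3LYP-D3(BJ)/def2-SVP, in electronic energy, moves the barrier, counted from the reactant at its lowest located minimum, by 0.1 kcal/mol, which counts as about the same.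

The path ends at carbon dioxide, `O=C=O`, and the diene `C=C(Br)C(=C)C(F)(F)F`. For this step the calculation finds a reaction energy of -1.5 kcal/mol in electronic energy between the minima at the two ends of the path at B3LYP-D3(BJ)/def2-SVP in the gas phase, and beside it a reaction energy of -1.8 kcal/mol in electronic energy between the minima at the two ends of the path at ωB97M-V/def2-TZVP//B3LYP-D3(BJ)/def2-SVP in the gas phase.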